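`C=[C:9]([CH:3]=O)[CH2:8][O:2]N`

Three bonds have to be dealt with, and a fourth changes its order. C3-O2 forms. C9-C3 breaks. C8-O2 breaks. C8-C9, drawn single in the reactant, rises to a double bond in one of the products. The whole change reads `C=[C:9]([CH:3]=O)[CH2:8][O:2]N>>C=[C:9]=[CH2:8].N[O:2][CH:3]=O`.

What do the drawings alone say? In `C=[C:9]([CH:3]=O)[CH2:8][O:2]N` the carbon C9 carries three things: a terminal methylene group, the aldehyde carbon C3, and the methylene carbon C8, which holds the oxygen O2 with its amino group. On the product side the formyl carbon C3 sits on O2, giving `N[O:2][CH:3]=O`, and the three remaining carbons are left as `C=[C:9]=[CH2:8]`. The atoms that take part are O2, C3, C9 and C8, and at the transition state they form a ring of four atoms.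

That is all the drawings tell. A sceptic has to ask the rest. Is there a resting place between the two ends of the path? Where on the path does the transition state lie? How far has each of the changing bonds come there? How high is the climb?

Two conventions are needed to make any answer readable. For the bonds, the bond orders are of Wiberg's kind, in the IAO basis and the charges are IAO charges. For the energies, the level is B3LYP-D3(BJ)/def2-SVP in the gas phase and the energies are given in electronic energy, unless something else is named; a barrier is counted from the minimum at the reactant end of the path.

The number of stages comes up at once, and in the calculation the path runs in one stage.

Now the path itself, from the reactant end. The things to look at are the distance between O2 and the aldehyde carbon C3, and the state of the two bonds that must go. At a point on the way up, 25% into the stretch of the path in which the bonds change, the electronic energy at B3LYP-D3(BJ)/def2-SVP in the gas phase stands at 25.4 kcal/mol above the minimum at the reactant end of the path; C3-O2 is 1.97 Å long (bond order 0.22), C9-C3 is 1.52 Å long (0.94), C8-O2 is 1.57 Å long (0.87).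

What has to be known next is where the top is. According to the computed path, the transition state lies at 68% of the stretch of the path in which the bonds change. A position on the path is one thing, and the state of the bonds is another. How does the top look when it is judged by the bonds? Judged by how far the bond changes have come, the transition state is late.

Do the changing bonds stand equally far along at the top? The new bond to oxygen can be set against the carbon-carbon bond that is given up: at the transition state, C3-O2 is further along than C9-C3. The same question for the two bonds that are given up has its own answer, namely that C8-O2 is further along than C9-C3 at the transition state.

How high is the top, then? The path's own summit amounts to a 68.3 kcal/mol barrier in electronic energy above the minimum at the reactant end of the path at B3LYP-D3(BJ)/def2-SVP in the gas phase. One model alone is a thin basis for a height, and a second energy evaluated on the same geometries yields a 72.2 kcal/mol barrier in electronic energy above the minimum at the reactant end of the path at ωB97M-V/def2-TZVP//B3LYP-D3(BJ)/def2-SVP in the gas phase.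

What remains is the far side of the summit. There the things to check are whether C3 has settled on O2, and what is left between the three-carbon fragment and the other fragment. Close to the product end, 97% into the stretch of the path in which the bonds change, the electronic energy at B3LYP-D3(BJ)/def2-SVP in the gas phase stands at 41.0 kcal/mol above the minimum at the reactant end of the path; C3-O2 is 1.37 Å long (bond order 1.03), C9-C3 is 2.23 Å long (0.09), C8-O2 is 2.34 Å long (0.02).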